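Which bonds change in the step `C[N+:2]([B-:6](F)(F)[CH2:5][C:9](c1cccc(Cl)c1)=[CH2:7])=[CH2:3]>>C[N:2]([B:6](F)F)[CH2:3][CH2:7][C:9](c1cccc(Cl)c1)=[CH2:5]`, what barrier does the calculation give for it, and what does that barrier say for a next step of its class?

The bond C7-C3 has to be made and the bond C5-B6 has to be broken. As drawn, from left to right, this step is a transfer of the allyl group from boron to the imine carbon within the adduct of an allylborane with an imine, over a ring of six, giving an aminoborane.

In the reactant, N2 carries a formal positive charge and B6 a formal negative charge, and a single bond joins the two atoms. N2 bears a methyl group and stands in a double bond to C3, a methylene end. B6 bears two fluorine atoms and the methylene carbon C5. C5 is joined to C9, and C9 bears a phenyl ring with chlorine in the meta position and stands in a double bond to C7, the methylene end of the allyl group that has no bond to boron. The new bond C7-C3 therefore joins the imine carbon to that end. In the same step C5-B6 is lost, N2-C3 drops to a single bond, C7-C9 drops to a single bond, and C9-C5 rises to a double bond. At the saddle point the reacting atoms N2, C3, C7, C9, C5 and B6 form a ring of six atoms with a chair shape. The product `[CH2:5]=[C:9]([CH2:7][CH2:3][N:2](C)[B:6](F)F)c1cccc(Cl)c1` is neutral at N2 and at B6: N2 now bears the methyl group, B6 and C3, B6 bears two fluorine atoms and N2, and C5 is the methylene end of a new double bond to C9.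

Both barriers are electronic energies in the gas phase, counted from the reactant at its lowest located minimum, on geometries from B3LYP-D3(BJ)/def2-SVP. +4.6 kcal/mol: by so much this step's barrier moves from B3LYP-D3(BJ)/def2-SVP, 3.9 kcal/mol, to ωB97M-V/def2-TZVP, 8.5 kcal/mol. The 192 steps of its class computed alike show +3.8 kcal/mol in the median for that change, eight of ten between +2.8 kcal/mol and +4.7 kcal/mol: this step lies inside that span. In eight of ten or more of these steps the class's median, added to the barrier at B3LYP-D3(BJ)/def2-SVP, gave the barrier at ωB97M-V/def2-TZVP to within 1.0 kcal/mol: on a next step of the class computed alike allow for that much. With no median added, this step's two barriers, 3.9 kcal/mol and 8.5 kcal/mol, are 4.6 kcal/mol apart; the sum with the median, 7.7 kcal/mol, is 0.8 kcal/mol off, within the allowance. This step belongs to the 192 steps counted.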